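`C[C:3]([CH:7]=[CH2:5])=[CH2:1].COC(=O)C[CH:4]=[O:8]`

The question is how high the barrier of this step comes out at each level of theory, with the structures taken from one optimisation.

In the diene, C3 carries a methyl group and stands between the methylene end C1 and C7, and C7 is bonded to the second methylene end, C5. In the other partner, the carbonyl carbon C4 bears one hydrogen and a methylene group attached to the methyl ester group, and O8 is the carbonyl oxygen. The step as drawn is `C[C:3]([CH:7]=[CH2:5])=[CH2:1].COC(=O)C[CH:4]=[O:8]>>COC(=O)C[C@@H:4]1[CH2:1][C:3](C)=[CH:7][CH2:5][O:8]1`. The step drawn here, read from left to right, is a hetero-Diels-Alder reaction of a diene with a heterodienophile. Two bonds form, C1-C4 and C5-O8, and C4-O8 drops to a single bond. C1-C3 and C7-C5 drop to single bonds, and C3-C7 rises to a double bond. The product closes a ring through O8, C4, C1, C3, C7 and C5, with the methyl group still on C3 and the ester side chain on C4. At the saddle point the reacting atoms form a ring of six atoms, and the shape is endo.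

The saddle point and the minima on both sides were optimised at B3LYP-D3(BJ)/def2-SVP, and every other level is a single point on those structures. Two things are open. What does going to each other level do to the barrier? And what is the barrier at each?

Unless something else is named, barriers are counted from the separated molecules and given in electronic energy, in the gas phase, at B3LYP-D3(BJ)/def2-SVP. The shifts come first, one functional after another, and one basis set after another within each. To begin, with B3LYP-D3(BJ)/def2-SVP as the reference, B3LYP/6-31G(d)//B3LYP-D3(BJ)/def2-SVP gives a barrier, counted from the separated molecules, that is 8.1 kcal/mol higher, in electronic energy in the gas phase. Next, with B3LYP-D3(BJ)/def2-SVP as the reference, B3LYP-D3(BJ)/def2-TZVP//B3LYP-D3(BJ)/def2-SVP gives a barrier, counted from the separated molecules, that is 4.6 kcal/mol higher, in electronic energy in the gas phase. Turning to another functional on the same basis set, with B3LYP-D3(BJ)/def2-SVP as the reference, PBE0-D3(BJ)/def2-SVP//B3LYP-D3(BJ)/def2-SVP gives a barrier, counted from the separated molecules, that is 1.7 kcal/mol lower, in electronic energy in the gas phase. Two levels remain, and they share one functional. With the first of them, with B3LYP-D3(BJ)/def2-SVP as the reference, ωB97X-D/6-311+G(d,p)//B3LYP-D3(BJ)/def2-SVP gives a barrier, counted from the separated molecules, that is 6.3 kcal/mol higher, in electronic energy in the gas phase. With the second, with B3LYP-D3(BJ)/def2-SVP as the reference, ωB97X-D/def2-TZVP//B3LYP-D3(BJ)/def2-SVP gives a barrier, counted from the separated molecules, that is 7.8 kcal/mol higher, in electronic energy in the gas phase.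

What is the barrier itself at each level? Keeping the structures of the saddle point and of the minima on both sides as B3LYP-D3(BJ)/def2-SVP gave them, the barrier in electronic energy above the separated molecules in the gas phase is 15.8 kcal/mol at B3LYP-D3(BJ)/def2-SVP, 23.9 kcal/mol at B3LYP/6-31G(d), 20.4 kcal/mol at B3LYP-D3(BJ)/def2-TZVP, 14.1 kcal/mol at PBE0-D3(BJ)/def2-SVP, 22.1 kcal/mol at ωB97X-D/6-311+G(d,p) and 23.6 kcal/mol at ωB97X-D/def2-TZVP.

Now the reaction energies, in the same order of levels. The step from the diene and its partner to the ring has a reaction energy of -29.9 kcal/mol at B3LYP-D3(BJ)/def2-SVP in the gas phase, in electronic energy, between the separate, relaxed molecules of the two sides. Next in the order come a reaction energy of -19.9 kcal/mol at B3LYP/6-31G(d)//B3LYP-D3(BJ)/def2-SVP in the gas phase, in electronic energy, between the separate, relaxed molecules of the two sides and a reaction energy of -21.0 kcal/mol at B3LYP-D3(BJ)/def2-TZVP//B3LYP-D3(BJ)/def2-SVP in the gas phase, in electronic energy, between the separate, relaxed molecules of the two sides. The calculation then arrives at a reaction energy of -38.0 kcal/mol at PBE0-D3(BJ)/def2-SVP//B3LYP-D3(BJ)/def2-SVP in the gas phase, in electronic energy, between the separate, relaxed molecules of the two sides. The two remaining levels give a reaction energy of -27.9 kcal/mol at ωB97X-D/6-311+G(d,p)//B3LYP-D3(BJ)/def2-SVP in the gas phase, in electronic energy, between the separate, relaxed molecules of the two sides and a reaction energy of -26.8 kcal/mol at ωB97X-D/def2-TZVP//B3LYP-D3(BJ)/def2-SVP in the gas phase, in electronic energy, between the separate, relaxed molecules of the two sides.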